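`c1ccc([C@@:2]23[C@H]4C[C@H]4[C@@H:9]([CH:1]=[N:6]2)[N:8]=[N:3]3)cc1`

A: Start with the cage as drawn. C2 bears the phenyl group and is bonded to N3 and N6. C9 bears one hydrogen and is bonded to N8 and C1. Each of these two atoms is also bonded to one carbon of the cyclopropane ring.

B: And the step itself?

A: The reaction as drawn is `c1ccc([C@@:2]23[C@H]4C[C@H]4[C@@H:9]([CH:1]=[N:6]2)[N:8]=[N:3]3)cc1>>c1ccc([C:2]2=[N:6][CH:1]=[CH:9][C@@H]3C[C@@H]32)cc1.[N:8]#[N:3]`.

A: As drawn, from left to right, this step is a retro-Diels-Alder loss of dinitrogen from the bicyclic adduct of an azine and an alkene.

B: Which bonds change?

A: C2-N3 and N8-C9 break, and N3 leaves with N8 as dinitrogen. C2-N6 gains double-bond character, C9-C1 rises to a double bond, N3-N8 rises to a triple bond, and C1-N6 drops to a single bond.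

B: What would one expect from these structures?

A: The forecaster reasoned that two bonds to nitrogen must break in a pericyclic sense, so a thermal barrier should stand in the way. The forecaster expected the phenyl group to stabilize C2 in the transition state. The fused cyclopropane should lower the cost of loosening N8-C9. The forecaster argued that forming dinitrogen should make the step downhill. Opening the cage and the new conjugation of the phenyl group should add to that.

B: How do we count the energies?

A: Barriers are counted from the reactant at its lowest located minimum; unless something else is named they are given in electronic energy, in the gas phase, at ωB97M-V/def2-TZVP//B3LYP-D3(BJ)/def2-SVP.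

B: How high is it, then?

A: The calculation gives a barrier in electronic energy above the reactant at its lowest located minimum at ωB97M-V/def2-TZVP//B3LYP-D3(BJ)/def2-SVP in the gas phase that comes to 3.7 kcal/mol.

A: The blind forecast of 30.0 kcal/mol for the barrier in electronic energy above the reactant at its lowest located minimum at ωB97M-V/def2-TZVP//B3LYP-D3(BJ)/def2-SVP in the gas phase was 26.3 kcal/mol too high.

B: Take the kinds of energy in turn, beginning with zero-point energy.

A: That kind of energy shows a barrier in electronic energy with zero-point energy above the reactant at its lowest located minimum at ωB97M-V/def2-TZVP//B3LYP-D3(BJ)/def2-SVP in the gas phase that comes to 2.6 kcal/mol.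

B: What is the enthalpy of activation?

A: It is the heat content of the saddle point over that of the reactant, with zero-point and thermal terms and the pressure-volume term included.

A: For this step the enthalpy appears as a barrier in enthalpy above the reactant at its lowest located minimum at ωB97M-V/def2-TZVP//B3LYP-D3(BJ)/def2-SVP in the gas phase that comes to 2.6 kcal/mol.

B: And free energy, with each standard state?

A: Free energy enters with a barrier in free energy (harmonic, 1 atm) above the reactant at its lowest located minimum at ωB97M-V/def2-TZVP//B3LYP-D3(BJ)/def2-SVP in the gas phase that comes to 2.6 kcal/mol. The other standard state has a barrier in free energy (harmonic, 1 M) above the reactant at its lowest located minimum at ωB97M-V/def2-TZVP//B3LYP-D3(BJ)/def2-SVP in the gas phase that comes to 2.6 kcal/mol.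

B: What about the low modes?

A: Their treatment yields a barrier in free energy (low modes after Grimme, 1 atm) above the reactant at its lowest located minimum at ωB97M-V/def2-TZVP//B3LYP-D3(BJ)/def2-SVP in the gas phase that comes to 2.5 kcal/mol. The other standard state then has a barrier in free energy (low modes after Grimme, 1 M) above the reactant at its lowest located minimum at ωB97M-V/def2-TZVP//B3LYP-D3(BJ)/def2-SVP in the gas phase that comes to 2.5 kcal/mol.

B: Is there a second starting point for the count?

A: The end of the path offers one, with a barrier in electronic energy above the minimum at the reactant end of the path at ωB97M-V/def2-TZVP//B3LYP-D3(BJ)/def2-SVP in the gas phase that comes to 3.7 kcal/mol.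

B: Where does the step lead?

A: The path shows a reaction energy of -47.3 kcal/mol in electronic energy between the minima at the two ends of the path at ωB97M-V/def2-TZVP//B3LYP-D3(BJ)/def2-SVP in the gas phase.

A: It also has a reaction energy of -47.6 kcal/mol in electronic energy between the minima at the two ends of the path at B3LYP-D3(BJ)/def2-SVP in the gas phase.

A: The step has a reaction energy of -45.1 kcal/mol in electronic energy between the separate, relaxed molecules of the two sides at ωB97M-V/def2-TZVP//B3LYP-D3(BJ)/def2-SVP in the gas phase.

A: The blind forecast of -35.0 kcal/mol for the reaction energy in electronic energy between the separate, relaxed molecules of the two sides at ωB97M-V/def2-TZVP//B3LYP-D3(BJ)/def2-SVP in the gas phase was 10.1 kcal/mol too high.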